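`FC(F)(F)[CH2:9][CH2:1][O:6][CH:2]=[O:8]>>[OH:8][CH:2]=[O:6].FC(F)(F)[CH:9]=[CH2:1]`

`C[CH2:9][CH2:1][O:6][CH:2]=[O:8]>>C[CH:9]=[CH2:1].[O:6]=[CH:2][OH:8]`

As drawn, from left to right, either reaction is an ester pyrolysis (syn elimination of an acid from a carboxylic or carbonic ester).

Same in both the 3,3,3-trifluoropropyl member and the propyl member: the molecule is a formate ester, with C2 double-bonded to O8 and single-bonded to O6, and O6 attached to the chain at C1, a methylene carbon joined to C9. H9 sits on C9. The new bond is H9-O8, which puts that hydrogen on the carbonyl oxygen; C9-H9 and C1-O6 break. C9-C1 rises to a double bond, O6-C2 rises to a double bond, and C2-O8 drops to a single bond. The reacting atoms H9, C9, C1, O6, C2 and O8 form a ring of six atoms at the transition state. One group differs, and it stands directly on C9, the reacting atom that parts with H9: a trifluoromethyl group in the 3,3,3-trifluoropropyl member, a methyl group in the propyl member. Both give formic acid; the alkene is 3,3,3-trifluoropropene from the 3,3,3-trifluoropropyl member and propene from the propyl member.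

Both kinds of energy rest on the geometries computed at B3LYP-D3(BJ)/def2-SVP, and the harmonic frequencies are computed there too; all barriers here come from one level, B3LYP-D3(BJ)/def2-SVP, in the gas phase; the zero of both barriers is the reactant at its lowest located minimum; two barriers that lie 1.0 kcal/mol or less apart count as too close to call; 298.15 K and 1 atm, ideal gas, are the conditions of the free energies. For the 3,3,3-trifluoropropyl member the barrier in electronic energy is 47.7 kcal/mol, for the propyl member it is 49.8 kcal/mol; between the two lies a gap of 2.1 kcal/mol, the 3,3,3-trifluoropropyl member being the lower. The barriers in free energy are 42.7 kcal/mol for the 3,3,3-trifluoropropyl member and 44.7 kcal/mol for the propyl member; the gap is 2.0 kcal/mol, and the lower barrier is the 3,3,3-trifluoropropyl member's. The 3,3,3-trifluoropropyl member's barrier moves by -5.0 kcal/mol from electronic energy to free energy, the propyl member's by -5.1 kcal/mol: the gap (the propyl member's barrier less the 3,3,3-trifluoropropyl member's) goes from +2.1 kcal/mol to +2.0 kcal/mol and so moves by 0.1 kcal/mol. Taking the counted pairs of the class together, 195 pairs of 216 reactions, a barrier's move has a median size of 4.7 kcal/mol, a gap's move one of 0.5 kcal/mol, and eight of ten gaps move by no more than 1.1 kcal/mol; 136 of the pairs have a gap that is called in electronic energy: in free energy the order is kept in 125 of these, turned round in none and too close to call in 11; the count takes in this pair too. When a further pair of the class is taken up, what the gap is in electronic energy serves as the estimate in free energy, and eight of ten stay within 1.1 kcal/mol of that; against a gap's 0.5 kcal/mol, a barrier's own median move is 4.7 kcal/mol: twice as much or more; what is counted is what the change of the kind of energy does to a pair's gap, not the error of the harmonic treatment. With 0.1 kcal/mol, the move of this pair's gap lies within the allowance of 1.1 kcal/mol; the order of the two holds, with the 3,3,3-trifluoropropyl member the lower in electronic energy as in free energy.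

How often such an estimate holds was counted on some computed cases of the class; for further cases it may hold less often.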